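Which bonds have to be made and broken in `C[c:1]1[cH:9][n:7][c:6](N)[nH:2]1>>[H]/[N:2]=[C:1](\C)[CH:9]1[N:7]=[C:6]1N`? C6-C9 has to be made and N2-C6 has to be broken. Its class: steps of two public data sets, computed anew, in which bonds between the same elements form, break and change their order in the same pattern.

What is the starting molecule? `C[c:1]1[cH:9][n:7][c:6](N)[nH:2]1` is an imidazole, a five-membered ring of three carbons and two nitrogens, which runs C1, C9, N7, C6, N2 and back to C1. No atom in it carries a formal charge.

What sits at the reacting atoms? C1 bears the methyl group and is bonded to C9 and N2. C9 bears one hydrogen and stands between C1 and N7. N7 bears no hydrogen. C6 bears the amino group and stands between the two ring nitrogens. N2 bears one hydrogen. C6 and C9 are not neighbours in the ring: each is bonded to N7, and the new bond joins these two carbons across that nitrogen.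

Which other bonds change? C1-C9 drops to a single bond. C9-N7 drops to a single bond. N2-C1 rises to a double bond.

What is new in the product? `[H]/[N:2]=[C:1](\C)[CH:9]1[N:7]=[C:6]1N` holds a three-membered ring of C6, C9 and N7, an azirine, and the five-membered ring is gone. C6 still bears the amino group. C9 now bears its hydrogen and the open chain that starts at C1. That chain is an imine: C1 bears the methyl group, and N2 stands at the end with its hydrogen.

How many of the reacting atoms lie in a ring at the saddle point? Four of the five labelled atoms form a ring there, and a bond that changes lies outside it.

Barriers from the minimum at the reactant end of the path, in electronic energy, in the gas phase, on geometries optimised at B3LYP-D3(BJ)/def2-SVP. This step's barrier reads 89.1 kcal/mol at B3LYP/def2-SVP and 89.0 kcal/mol at B3LYP-D3(BJ)/def2-SVP, a move by -0.1 kcal/mol. That move has a median of +0.2 kcal/mol in its class (52 steps computed alike) and runs from -0.2 kcal/mol to +0.5 kcal/mol in eight of ten: this step lies inside that span. The class's median move, +0.2 kcal/mol, is small: what counts on a next step of this class computed alike is the allowance: the barrier at B3LYP/def2-SVP with the median added came within 0.4 kcal/mol of the barrier at B3LYP-D3(BJ)/def2-SVP in eight of ten or more of these steps. For this step the sum is 89.3 kcal/mol and the barrier at B3LYP-D3(BJ)/def2-SVP 89.0 kcal/mol: 0.3 kcal/mol apart, within the allowance; without the median added the miss is 0.1 kcal/mol; this step is one of the 52 steps counted.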